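`Cc1cc[n:4][c:5]([N:9]=[N+:7]=[N-:1])c1`

Notes to self. On C5 of the pyridine ring sits an azido group, bound through N9, with N7 as its middle nitrogen and N1 as its end nitrogen; N4, the ring nitrogen, is the direct neighbour of C5, and a methyl group sits on the ring carbon opposite N4. The step as drawn: `Cc1cc[n:4][c:5]([N:9]=[N+:7]=[N-:1])c1>>Cc1cc[n:4]2[c:5](c1)[n:9][n:7][n:1]2`. The step drawn here, read from left to right, is an azide-tetrazole ring closure.

Left side: one molecule, a methylpyridine carrying an open-chain azide, with a formal plus on N7 and a formal minus on N1. Right side: again one molecule, a fused bicyclic made of the same atoms, a tetrazole ring joined to the pyridine ring. New on the product side is N4-N1, and no drawn bond is gone. That new bond closes a five-membered ring of N4, C5, N9, N7 and N1, four nitrogens and one carbon, and the six-membered ring shares N4 and C5 with it. N4 has two bonded neighbours on the left and three on the right; N1 has one on the left and two on the right. C5-N9 is single in the azide and gains double-bond character in the new ring. The product as drawn carries no formal charges.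

The two levels differ in how the energy is computed, not in the structures: the geometries are those of B3LYP-D3(BJ)/def2-SVP; the energies are electronic, in the gas phase; reaction energies are differences between the reactant and the product, each at its lowest located minimum. At B3LYP/def2-SVP this step's reaction energy is 1.8 kcal/mol; at B3LYP-D3(BJ)/def2-SVP it is 1.0 kcal/mol, a shift of -0.8 kcal/mol. Within the class, over 401 counted steps, shifts run from -1.2 kcal/mol to -0.3 kcal/mol in eight cases of ten, with a median of -0.8 kcal/mol; this step, one of those counted, lies inside that span. For a further step in this class, its reaction energy at B3LYP/def2-SVP less 0.8 kcal/mol stands for the one at B3LYP-D3(BJ)/def2-SVP, with a margin of 0.5 kcal/mol, that span's farthest reach from its median; that margin is on the change of level alone. On this step 1.8 kcal/mol less 0.8 kcal/mol gives 1.0 kcal/mol, which is the value computed at B3LYP-D3(BJ)/def2-SVP to the tenth. This step's reaction energy is better taken from ωB97M-V/def2-TZVP, which on the same geometries gives -4.7 kcal/mol. In electronic energy the step is therefore downhill, not uphill.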